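Frontier orbital energies open this case, and they belong to the molecules of this step: `[CH:4]#[N+:2][CH2-:3].COC(=O)C[N:6]=[CH2:7]>>COC(=O)C[N:6]1[CH2:3][N:2]=[CH:4][CH2:7]1`. Partner A is `[CH:4]#[N+:2][CH2-:3]`, which bears N2, C3 and C4, and partner B is `[CH2:7]=[N:6]CC(=O)OC`, which bears N6 and C7. The step drawn here, read from left to right, is a 1,3-dipolar cycloaddition of a nitrile ylide to an imine. The level is B3LYP-D3(BJ)/def2-TZVP//B3LYP-D3(BJ)/def2-SVP in the gas phase, the energies are given in electronic energy and a barrier is counted from the separated molecules, unless something else is named.

Which orbital pair is the one to look at? The occupied levels are the HOMO of partner A at -5.8 eV at B3LYP-D3(BJ)/def2-SVP and the HOMO of partner B at -6.9 eV at B3LYP-D3(BJ)/def2-SVP. The empty levels are the LUMO of partner A at -0.5 eV at B3LYP-D3(BJ)/def2-SVP and the LUMO of partner B at -0.5 eV at B3LYP-D3(BJ)/def2-SVP. Set against each other, the gap from the HOMO of partner A to the LUMO of partner B at B3LYP-D3(BJ)/def2-SVP, 5.2 eV, is smaller than the gap from the HOMO of partner B to the LUMO of partner A at B3LYP-D3(BJ)/def2-SVP, 6.4 eV.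

Now the structures themselves. In partner A, N2 carries a formal positive charge and C3 a formal negative charge, while C4 is joined to N2 by a triple bond. In partner B, N6 is joined to C7 by a double bond, and the ester group stands on the carbon attached to N6. Reading the drawn product, two bonds form, C4-C7 and C3-N6, while N2-C4 drops to a double bond and C7-N6 drops to a single bond. The product is a five-membered ring.

Several questions are open. Do the two new bonds take shape in a single stage, or is there an intermediate on the way? How long are they at the transition state, and how far has each come? Where between reactants and product does that point lie? Which partner gives up charge?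

The path has a single stage. The saddle point, with a single imaginary frequency of 366i cm-1, shows C4-C7 at 2.25 Å and C3-N6 at 2.41 Å at the transition state. By bond order is meant the Wiberg bond order in the IAO basis, by charge the IAO charge, at B3LYP-D3(BJ)/def2-SVP. For the forming bonds, the bond order of C4-C7 at the transition state, 0.33, is larger than that of C3-N6, 0.22. For the neighbouring bonds, the optimised structure has C7-N6 with a bond order of 1.66 at the transition state and N2-C3 with a bond order of 1.53. On average the two forming bonds stand at 26% of their change in bond order, and the transition state is early. The forming pair has a synchronicity of 0.83 at the transition state. As for the direction of electron flow, partner A has given up 0.16 e of charge at the transition state, and partner B has taken up 0.16 e of charge at the transition state.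

How high is the climb to this point? The calculation gives a 2.5 kcal/mol barrier at B3LYP-D3(BJ)/def2-TZVP//B3LYP-D3(BJ)/def2-SVP in the gas phase, in electronic energy, above the separated molecules. And where does the step end? The closed ring stands at a -60.5 kcal/mol reaction energy at B3LYP-D3(BJ)/def2-TZVP//B3LYP-D3(BJ)/def2-SVP in the gas phase, in electronic energy, between the separate, relaxed molecules of the two sides. With the geometries unchanged, a better level, ωB97M-V/def2-TZVP, gives this step a reaction energy of -70.5 kcal/mol.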